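`Cl[C:5]#[N+:4][O-:8].CC/[CH:7]=[CH:2]/[N+](=O)[O-]`

Five atoms make the ring in which the bonds change: C5, N4 and O8 from one molecule, C2 and C7 from the other.

The three-atom piece comes from chloronitrile oxide, `Cl[C:5]#[N+:4][O-:8]`. It is a short chain: chlorine on C5, C5 triple-bonded to N4, and N4 singly bonded to O8. As drawn, N4 carries a formal plus charge and O8 a formal minus charge. C5 has no hydrogen, and the chlorine is its only substituent.

The two-atom piece comes from the nitrobutene `CC/[CH:7]=[CH:2]/[N+](=O)[O-]`. C2 and C7 are the carbons of its double bond, and each bears one hydrogen. C2 holds the nitro group, attached through the nitro nitrogen. C7 holds the ethyl group. These two groups are drawn on opposite sides of the double bond.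

Now the reaction itself. C5-C2 forms and O8-C7 forms, so the carbon end of the chain goes to the nitro-bearing carbon and the oxygen end goes to the ethyl-bearing carbon. In the same step, C5-N4 drops to a double bond and C2-C7 drops to a single bond.

The product is the isoxazoline `CC[C@H:7]1[O:8][N:4]=[C:5](Cl)[C@@H:2]1[N+](=O)[O-]`, a five-membered ring. Going round it, the atoms run O8, N4, C5, C2, C7 and back to O8. The chlorine stays on C5, the ring carbon next to N4. The nitro group stays on C2, which now lies between C5 and C7. The ethyl group stays on C7, the ring carbon next to O8. C2 and C7 each keep their hydrogen, and both are drawn as stereocentres with a defined configuration. The formal charges on N4 and O8 are gone in the drawn product, and the nitro group keeps its own pair.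

40 reactions that we have computed ourselves make up a card of this reaction's class: each, as drawn, a 1,3-dipolar cycloaddition of a nitrile oxide to an alkene, each with a path that joins its two ends; all of them pair a nitrile oxide with an (E)-1,2-disubstituted alkene, come from parent structures in which the group on the nitrile oxide's carbon and the (E) group on the beta carbon of the nitroalkene are varied, and have 10 to 12 non-hydrogen atoms in all. The level is ωB97M-V/def2-TZVP//B3LYP-D3(BJ)/def2-SVP in the gas phase, the energies are electronic, and a barrier counts from the separated molecules. Eight of ten barriers of the card lie between 8.7 kcal/mol and 15.9 kcal/mol; the median is 12.3 kcal/mol. With each member left out in turn, the median of the others misses its barrier by 3.2 kcal/mol on the mean and comes within two kcal/mol for 22% of them. For this reaction the estimate, the median of the other members, is 12.8 kcal/mol. Its calculated barrier is 8.1 kcal/mol. That lies under the lower end of the span of the card's middle eight tenths. At 4.7 kcal/mol too high, the estimate's miss is larger than the card's mean error of 3.2 kcal/mol. At the saddle point, for C5-C2 eight of ten of the card's reactions have 2.09 Å to 2.25 Å, the card estimates 2.19 Å, and the calculation gives 2.29 Å; for O8-C7 eight of ten of the card's reactions have 2.24 Å to 2.38 Å, the card estimates 2.31 Å, and the calculation gives 2.28 Å. As judged by how far its bonds have changed, the saddle point is early.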